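Student: How high is the barrier when this bicyclic cage gives off dinitrogen, and what does its transition state look like?

Tutor: The forecaster's first thought on seeing the structures was that the cage should shed its bridging azo unit as dinitrogen. Let us read the step the way the forecaster did, from the drawing. The reaction is `C[C@:8]12[C@@H]([N+](=O)[O-])[C@H](C(F)(F)F)[C@H:4]([N:6]=[N:2]1)[N:7]=[N:1]2>>C[C:8]1=[N:2][N:6]=[CH:4][C@@H](C(F)(F)F)[C@@H]1[N+](=O)[O-].[N:7]#[N:1]`.

Start with the reactant, `C[C@:8]12[N:2]=[N:6][C@H:4]([N:7]=[N:1]1)[C@@H](C(F)(F)F)[C@@H]2[N+](=O)[O-]`. It has two bridgehead carbons, C8 and C4. C8 carries a methyl group and C4 carries a hydrogen. Three two-atom bridges join them: the azo unit of N1 and N7, the azo unit of N2 and N6, and a pair of saturated carbons. One of those saturated carbons bears the nitro group and stands next to C8. The other bears the trifluoromethyl group and stands next to C4.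

Now try the electron bookkeeping on paper. Two bonds break, C8-N1 and N7-C4, and the bridge of N1 and N7 leaves as dinitrogen. N1-N7 rises to a triple bond. C8-N2 and C4-N6 each rise to a double bond, and N6-N2 drops to a single bond. The product that remains is a six-membered ring, with the nitro and trifluoromethyl groups still on their saturated carbons. This reading needs no computer, and it comes from the drawing alone.

The forecaster reasoned that the triple bond of dinitrogen should drive this loss. It reasoned that the opening of the bicyclic cage should drive it as well. From that drive the forecaster expected an early transition state. The two breaking bonds were expected to stretch beyond a normal single bond. The forecaster argued that the methyl group should help C8 carry partial radical or cationic character as its bond lengthens. It therefore expected C8-N1 to stretch further than N7-C4. The forecaster guessed a figure for the barrier and a distance for each of those two bonds.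

Now to the calculation, where the level is ωB97M-V/def2-TZVP//B3LYP-D3(BJ)/def2-SVP in the gas phase and the energies are given in electronic energy, unless something else is named; a barrier is counted from the reactant at its lowest located minimum. Begin with the energy of the whole change. Between the two sides stands a -37.7 kcal/mol reaction energy in electronic energy between the separate, relaxed molecules of the two sides at ωB97M-V/def2-TZVP//B3LYP-D3(BJ)/def2-SVP in the gas phase.

The question you asked first is how high the pass is. The calculation arrives at a barrier in electronic energy above the reactant at its lowest located minimum at ωB97M-V/def2-TZVP//B3LYP-D3(BJ)/def2-SVP in the gas phase that comes to 11.1 kcal/mol. The blind forecast of 18.0 kcal/mol for the barrier in electronic energy above the reactant at its lowest located minimum at ωB97M-V/def2-TZVP//B3LYP-D3(BJ)/def2-SVP in the gas phase came out 6.9 kcal/mol too high.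

Next come the two bonds that break. Take C8-N1, where the optimised structures have a C8-N1 distance of 1.49 Å at the reactant end of the path and a C8-N1 distance of 1.82 Å at the transition state. The forecast of 2.20 Å for C8-N1 came out 0.38 Å too long. Its partner on the other bridgehead comes next. N7-C4 shows an N7-C4 distance of 1.48 Å at the reactant end of the path and an N7-C4 distance of 1.79 Å at the transition state. The forecast of 2.10 Å for N7-C4 came out 0.31 Å too long.

What motion carries the molecule over the pass? The transition state has a single imaginary frequency of 514i cm-1. Of the stretching of the two breaking bonds in the imaginary mode, C8-N1 makes up 49%, and of the stretching of the two breaking bonds in the imaginary mode, N7-C4 makes up 51%. The path runs in one stage, and along the path C8-N1 and N7-C4 change together.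

Distances give one view of the saddle point, and for a second view, the bond orders are of Wiberg's kind, in the IAO basis and the charges are IAO charges, at B3LYP-D3(BJ)/def2-SVP. The breaking pair stands at C8-N1 with a bond order of 0.56 at the transition state and N7-C4 with a bond order of 0.59. Three bonds gain order along the way, and one gives it up. The three stand at C8-N2 with a bond order of 1.24, C4-N6 with a bond order of 1.26 and N1-N7 with a bond order of 2.34. The fourth, the azo link that stays in the ring, shows N6-N2 with a bond order of 1.56.

Look also at the two nitrogens of the departing bridge. One of them has N1 with a charge of -0.10 e at the reactant end of the path and N1 with a charge of -0.05 e at the transition state. The other has N7 with a charge of -0.09 e at the reactant end of the path and N7 with a charge of -0.03 e at the transition state.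

How far has each breaking bond come by the saddle point? C8-N1 has made 42% of its change in bond order, and N7-C4 has made 39% of its change in bond order. The two breaking bonds have made 40% of their change in bond order on average. On where this saddle point sits along the path, the blind forecast that the transition state would be early does not hold: this is a central transition state.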